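`c1cc([C@H]2[C@@H]3CCCC[C@]34O[C@@H]4[C:2]2=[O:1])cs1.[RuH2:4]<-1<-2(<-[NH:5](CC[P]1(c1ccccc1)c1ccccc1)CC[P]2(c1ccccc1)c1ccccc1)<-[C-]#[O+]`

Next to the metal Ru4 sit the hydride H4, a second hydride and the ligands of the complex, and beside them lies a ketone with a thienyl group, an epoxide and a fused carbocycle: `c1cc([C@H]2[C@@H]3CCCC[C@]34O[C@@H]4[C:2]2=[O:1])cs1.[RuH2:4]<-1<-2(<-[NH:5](CC[P]1(c1ccccc1)c1ccccc1)CC[P]2(c1ccccc1)c1ccccc1)<-[C-]#[O+]>>c1cc([C@H]2[C@@H]3CCCC[C@]34O[C@@H]4[C@H:2]2[O-:1])cs1.[RuH+:4]<-1<-2(<-[C-]#[O+])<-[NH:5](CC[P]2(c2ccccc2)c2ccccc2)CC[P]1(c1ccccc1)c1ccccc1`. In the starting complex Ru4 bears carbon monoxide and an amine pincer with two diphenylphosphino arms. The neural network potential OrbMol v2 produced the structures and energies. Arrows in the drawing mark ligands that give both electrons of the bond. In the ketone, C2 is bonded to O1, to an epoxide carbon and to the ring carbon that bears the thienyl group, while the pincer amine N5 carries H5. At the start the two molecules form a single complex. As drawn, the step is a hydride transfer from ruthenium to a carbonyl carbon, which gives an ion pair. As the drawing has it, C2-H4 forms while Ru4-H4 breaks. The step ends at an ion pair, in which O1 is held by H5 on N5. It is not drawn, but at the end H4 is still held by Ru4 as well.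

The forecaster was given the drawing, the kind of step, the method and a note on the starting form, but no number. The forecaster judged H4 strongly hydridic, its bond to Ru4 weakened by the second hydride across the metal, even with the carbon monoxide withdrawing some density. It reasoned that the phosphine arms, as strong donors, would help the metal tolerate the developing positive charge and the open site left behind. It expected N5-H5 to orient the ketone through a hydrogen bond to O1 and then to steady the growing negative charge there, with no proton transfer. It judged C2 activated by the neighbouring epoxide carbon and its electronegative oxygen, and reasoned that the thienyl group and the fused carbocycle hindered the approach of H4 without barring it. It weighed the cost of separating charge in the gas phase against the tight ion pair and the strong new carbon-hydrogen bond. From a step it judged slightly uphill, it expected a saddle point leaning somewhat toward the product.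

The calculation then followed the same step. OrbMol v2 aims to copy ωB97M-V/def2-TZVPD, and a small network taught at that level on like steps corrected the electronic energies. The electronic energies include no zero-point energy, while a hydrogen moves in this step. The scale is gas-phase electronic energy, from the starting minimum. The path passes through a saddle point 6.3 kcal/mol above the start. One conformer and arrangement of the partners was followed, and a lower one is not ruled out. On the barrier the forecaster offered 9.0 kcal/mol, which is 2.7 kcal/mol too high. That saddle point leaves 4.1 kcal/mol for the reverse step. Counted from the start, the final form is 2.2 kcal/mol higher, and the guess for end minus start, 3.0 kcal/mol, proved 0.8 kcal/mol too high. No bond lengths are given for the start and the end, as too few were checked. At the top C2-H4 stands at 1.61 Å, and for C2-H4 at the saddle the guess came to 1.55 Å, 0.06 Å too short. At the top Ru4-H4 reads 1.77 Å, and on Ru4-H4 at the saddle point the forecaster named 1.83 Å, which is 0.06 Å too long. At the top the angle Ru4-H4-C2 comes to 144°. O1-C2 is 1.25 Å at the top. Ru4-N5 is 2.18 Å at the top. On the amine side of the pair, O1···H5 comes to 1.91 Å at the top, and N5-H5 comes to 1.03 Å at the top. The angle N5-H5-O1 measures 147° at the top.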